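`O=[C:1]=[CH2:3].C[Si](C)(C)[C:7]#[CH:6]>>C[Si](C)(C)[C:7]1=[CH:6][C:1](=O)[CH2:3]1`

`O=[C:1]=[CH2:3].FC(F)[C:7]#[CH:6]>>O=[C:1]1[CH2:3][C:7](C(F)F)=[CH:6]1`

Taken from left to right as drawn, each of the two reactions is a [2+2] cycloaddition of a ketene with an alkyne to a cyclobutenone.

The single change between the two structures is the group on C7: trimethylsilyl in the trimethylsilyl member, difluoromethyl in the difluoromethyl member. The left-hand side of each reaction holds two separate molecules: ketene, with its carbonyl carbon C1 and its methylene carbon C3, and a terminal alkyne, with the substituted carbon C7 and the hydrogen-bearing carbon C6. The right-hand side holds one molecule, a cyclobutenone with a four-membered ring. In both members the right-hand side has two bonds that the left-hand side lacks, C3-C7 and C1-C6. The C3-C1 double bond drops to a single bond, and the C6-C7 triple bond stands as a double bond in the ring. The changed group is attached to an atom whose bonds change: C7 is an alkyne carbon on the left-hand side and a doubly bonded ring carbon on the right-hand side.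

Lower means more negative or less positive, and a lower member is named only where the two differ by more than 1.0 kcal/mol; neither the kind of energy nor the level changes: each number is an electronic reaction energy at B3LYP-D3(BJ)/def2-SVP; either member's reaction energy is a difference between the separate, relaxed molecules of the two sides: right-hand side less left-hand side; structures are not part of the comparison: reactants and products are the gas-phase ones in both media. In the gas phase the trimethylsilyl member shows a reaction energy of -34.6 kcal/mol, the difluoromethyl member one of -44.4 kcal/mol: a difference of 9.8 kcal/mol, and the difluoromethyl member lies lower. The trimethylsilyl member's reaction energy in a conductor-like polarizable continuum model of acetonitrile amounts to -34.4 kcal/mol, the difluoromethyl member's to -44.3 kcal/mol: a difference of 9.9 kcal/mol, and the difluoromethyl member lies lower. The difference, the difluoromethyl member's reaction energy less the trimethylsilyl member's, is what a formal exchange would cost or give: the difluoromethyl member's reaction forwards together with the trimethylsilyl member's backwards. Putting the conductor-like model of acetonitrile in place of the gas phase shifts the trimethylsilyl member's reaction energy by +0.2 kcal/mol and the difluoromethyl member's by +0.1 kcal/mol; that takes the difference from -9.8 kcal/mol to -9.9 kcal/mol: a change of 0.1 kcal/mol. The count for this class covers 83 pairs built from 74 reactions: one reaction energy shifts by 0.8 kcal/mol and a pair's difference by 0.8 kcal/mol (median sizes); in eight pairs out of ten the difference changes by 1.8 kcal/mol at most; ranking is possible in the gas phase for 77 pairs: in the conductor-like model of acetonitrile the ranking comes out the same in 72, opposite in none, too close to call in 5; this pair is one of the pairs counted for the class. If a further pair from the class is to be judged, take the difference in the conductor-like model of acetonitrile to be its value in the gas phase: within 1.8 kcal/mol of that value eight times out of ten; the lower member stays the lower in 72 of 77 pairs that can be ranked; for a single reaction energy the median shift, 0.8 kcal/mol, is not above the 0.8 kcal/mol by which a difference changes; what is measured is the change of medium, not the error of the continuum model. Carried over unchanged, this pair's difference would be off by 0.1 kcal/mol, within the 1.8 kcal/mol allowed; and the difluoromethyl member keeps the lower reaction energy from the gas phase to the conductor-like model of acetonitrile.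

How often such an estimate holds was counted on some computed cases of the class; for further cases it may hold less often.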